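Start at the reactant end of the path, with the ring closed and every bond in place. The reaction as drawn is `CC(C)(C)[C@@:9]1(C(F)(F)F)[CH2:1][C:4](=O)[O:2]1>>CC(C)(C)[C:9](C(F)(F)F)=[O:2].O=[C:4]=[CH2:1]`. A careful reader takes the left side atom by atom. The reactant is a four-membered ring with a carbonyl group on one of its carbons. Going round it, C9 is bonded to C1, C1 to C4, C4 to O2, and O2 back to C9. C4 carries the second oxygen as its carbonyl oxygen, outside the ring, C1 is a methylene carbon, and C9 bears a tert-butyl group and a trifluoromethyl group.

As drawn, from left to right, this step is a [2+2] cycloreversion of a beta-lactone to a ketene and a carbonyl compound.

Read across the arrow, the drawing demands four changes. C1-C9 breaks and O2-C4 breaks. C1-C4 rises to a double bond, and C9-O2 rises to a double bond. The four ring atoms end up in two separate molecules: C9 and O2 in `CC(C)(C)C(=O)C(F)(F)F`, C1 and C4 in `C=C=O`.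

That much is bookkeeping, and it settles nothing about energy or timing. What has to be known? How high is the barrier? Where on the path does the transition state lie? Do C1-C9 and O2-C4 change together, or one after the other? And how far above the product end does the transition state stand?

Those questions need a common scale. Barriers are counted from the minimum at the reactant end of the path; unless something else is named they are given in electronic energy, in the gas phase, at B3LYP-D3(BJ)/def2-SVP. They also need a measure of how far a bond has changed. Bond orders are Wiberg bond orders in the IAO basis.

Take a point on the climb and inspect the two ring bonds that break, C1-C9 and O2-C4, with the energy beside them. 26% into the stretch of the path in which the bonds change, the electronic energy at B3LYP-D3(BJ)/def2-SVP in the gas phase stands at 34.3 kcal/mol above the minimum at the reactant end of the path; C1-C9 is 1.84 Å long (bond order 0.82), O2-C4 is 1.64 Å long (0.72).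

One point on a path speaks for that point alone, so the question of sequence goes to the path as a whole. How many stages does the change take? Along the path the bonds change in one stage. And where does each breaking bond reach its midpoint? O2-C4 is half changed at 44% of the stretch of the path in which the bonds change, and C1-C9 is half changed at 51% of that stretch.

Now the height, the number a sceptic wants pinned down. The calculation finds a barrier in electronic energy above the minimum at the reactant end of the path at B3LYP-D3(BJ)/def2-SVP in the gas phase that comes to 54.6 kcal/mol. Beside it stands a barrier in electronic energy above the minimum at the reactant end of the path at ωB97M-V/def2-TZVP//B3LYP-D3(BJ)/def2-SVP in the gas phase that comes to 58.4 kcal/mol.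

Where on the path is that summit? The transition state lies at 57% of the stretch of the path in which the bonds change, and judged by how far the bond changes have come, the transition state is late.

What remains to inspect is the pair of ring bonds once more, with the energy beside them. 57% into the stretch of the path in which the bonds change, the electronic energy at B3LYP-D3(BJ)/def2-SVP in the gas phase stands at 54.6 kcal/mol above the minimum at the reactant end of the path; C1-C9 is 2.14 Å long (bond order 0.39), O2-C4 is 1.95 Å long (0.32).

The point at 57% of that stretch is not the path's end: its energy stands 27.6 kcal/mol above the minimum at the product end of the path. The calculation gives a 27.0 kcal/mol reaction energy in electronic energy between the minima at the two ends of the path at B3LYP-D3(BJ)/def2-SVP in the gas phase.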